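Straight off the drawing: in `C/[N+:1]([CH2-:8])=[CH:7]/C#N` a cyano group sits on C7 and a methyl group on N1, and C8 is a methylene end with nothing on it beyond its hydrogens. In propene, `C[CH:4]=[CH2:2]`, a methyl group sits on C4, and C2 is the plain methylene end. The product side is one molecule, `C[N:1]1[CH2:8][CH2:2][C@H:4](C)[C@@H:7]1C#N`, a five-membered ring with one nitrogen in it. As drawn, from left to right, this step is a 1,3-dipolar cycloaddition of an azomethine ylide to an alkene. C7-C4 forms and C8-C2 forms, two new bonds, each joining a carbon of the ylide to a carbon of the alkene. One pairs the two substituted carbons, C7 and C4, and the other pairs the two methylene carbons, C8 and C2. C4-C2 drops to a single bond. The carbon-nitrogen double bond drawn in the ylide is a single bond in the product. The formal charges drawn on N1 (positive) and C8 (negative) are gone on the product side. C4 and C7 are the two stereocentres drawn in the product. For both reaction energies the reactant side's energy is taken off the product side's: a difference between the separate, relaxed molecules of the two sides; energies, geometries and harmonic frequencies alike come from B3LYP-D3(BJ)/def2-SVP, gas phase; in this class two molecules become one; free energies are for ideal gases at 298.15 K, each species at 1 atm. A correction of +19.0 kcal/mol leads from this step's reaction energy of -56.7 kcal/mol in electronic energy to -37.7 kcal/mol in free energy. Two molecules end as one, so free motion has turned into vibration: the entropy term alone comes to +15.0 kcal/mol; the remaining +4.0 kcal/mol of the correction comes from zero-point energy and thermal enthalpy. Over 22,021 computed steps of every class in which two molecules become one (up to 28 non-hydrogen atoms), the corrections centre on a median of +18.1 kcal/mol, with four in five between +16.1 kcal/mol and +19.7 kcal/mol; where no class is known, add 18.1 kcal/mol to the electronic reaction energy and keep a margin of 2.0 kcal/mol. The margin is too narrow for some kinds of joining, though, whose correction is only about 15 kcal/mol. The 449 steps counted for this class have their median correction at +18.7 kcal/mol, and four in five of the corrections lie between +17.6 kcal/mol and +19.7 kcal/mol; the step told here stands inside that range. The finer rule puts the reaction energy in free energy of a further step of the class at its electronic reaction energy plus 18.7 kcal/mol, margin 1.1 kcal/mol, as far as that range reaches from the median; what the margin covers is the correction's spread, not the error of a reaction energy. For this step the count of molecules alone leads to -38.6 kcal/mol, the calculation to -37.7 kcal/mol: a gap of 0.9 kcal/mol, inside the count's margin of 2.0 kcal/mol. With the class's median instead, -56.7 kcal/mol plus 18.7 kcal/mol makes -38.0 kcal/mol, 0.3 kcal/mol away from the computed -37.7 kcal/mol, inside the class's margin of 1.1 kcal/mol; of the two the class's rule lands nearer.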